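Two bonds have to form in `O=[C:8]=[C:3](Cl)Cl.CC[C:2]#[C:1]C(=O)C(F)(F)F>>CC[C:2]1=[C:1](C(=O)C(F)(F)F)[C:3](Cl)(Cl)[C:8]1=O`: C3-C1 and C8-C2. Nothing drawn breaks outright, but C3-C8 drops to a single bond, and C2-C1 goes from a triple to a double bond. As drawn, from left to right, this step is a [2+2] cycloaddition of a ketene with an alkyne to a cyclobutenone. The product as drawn holds a four-membered ring.

Who brings what? Partner A is `O=[C:8]=[C:3](Cl)Cl`, which bears C3 and C8, and partner B is `CC[C:2]#[C:1]C(=O)C(F)(F)F`, which bears C1 and C2. Now look at the groups on the reacting atoms. C3 carries two chlorines, and C8 carries the oxygen. On the other side, C2 bears an ethyl group, while C1 bears a carbonyl group that ends in a trifluoromethyl group. The two ends of each partner are plainly different, so here is your question: do the two new bonds grow at one pace, and if they differ, which has come further?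

Go to the transition state. The optimised structure has C3-C1 at 2.82 Å and C8-C2 at 1.87 Å at the transition state. Compare the product, with C3-C1 at 1.52 Å at the product end of the path and C8-C2 at 1.51 Å. To put this on a common scale, note that bond orders are Wiberg bond orders in the IAO basis and charges are IAO charges, at B3LYP-D3(BJ)/def2-SVP. At the transition state, C8-C2 is further along than C3-C1. You can see it in a C3-C1 bond order of 0.09 at the transition state beside a C8-C2 bond order of 0.41. In terms of progress, C3-C1 stands at 9% of its change in bond order, and C8-C2 stands at 42% of its change in bond order.

And the two bonds that give up order? Here you find a C3-C8 bond order of 1.41 and a C2-C1 bond order of 2.29.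

So where on the path are we? Over both new bonds, the two forming bonds have made 25% of their change in bond order on average, and this is an early transition state.

Which pairing of frontier orbitals has the narrower gap? In the calculation, the gap from the HOMO of partner A to the LUMO of partner B at B3LYP-D3(BJ)/def2-SVP, 4.1 eV, is smaller than the gap from the HOMO of partner B to the LUMO of partner A at B3LYP-D3(BJ)/def2-SVP, 5.4 eV.

How high is the climb, then? Note first that energies are given in electronic energy with zero-point energy at ωB97M-V/def2-TZVP//B3LYP-D3(BJ)/def2-SVP in the gas phase and a barrier is counted from the separated molecules, unless something else is named. The calculation gives a barrier that comes to 19.5 kcal/mol above the separated molecules, in electronic energy with zero-point energy at ωB97M-V/def2-TZVP//B3LYP-D3(BJ)/def2-SVP in the gas phase.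

And where does the step end? It closes with a -50.4 kcal/mol reaction energy between the separate, relaxed molecules of the two sides, in electronic energy with zero-point energy at ωB97M-V/def2-TZVP//B3LYP-D3(BJ)/def2-SVP in the gas phase.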